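The left side of `CC(C)(C1CCC1)[C:4]#[CH:7].Cl[B:3](Cl)[Cl:5]>>CC(C)(C1CCC1)/[C:4](=[CH:7]/[Cl:5])[B:3](Cl)Cl` holds two molecules. The alkyne `[CH:7]#[C:4]C(C)(C)C1CCC1` ends in C7, a carbon with one hydrogen, and its inner alkyne carbon C4 carries a dimethyl(cyclobutyl)methyl group. The second molecule, `Cl[B:3](Cl)[Cl:5]`, is boron trichloride, in which B3 bears three chlorine atoms, Cl5 among them.

The step drawn here, read from left to right, is a haloboration of an alkyne, boron and the halogen adding to one side over four centres.

What stands on the right? One molecule, `CC(C)(/C(=C/Cl)B(Cl)Cl)C1CCC1`, an alkenylborane with a dichloroboryl group on one carbon of its double bond and a chlorine atom on the other.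

Which bonds are new on the product side? C4-B3 joins the substituted alkyne carbon to boron, and C7-Cl5 joins the terminal carbon to chlorine.

Which bonds are gone? B3-Cl5 breaks, so boron ends with two chlorine atoms. The triple bond C4-C7 of the alkyne stands as a double bond in the product.

What sits at each end of that double bond? C4 bears boron and the dimethyl(cyclobutyl)methyl group, and C7 bears Cl5 and hydrogen.

Where do boron and Cl5 stand across the double bond? As drawn, they stand on the same side, with the dimethyl(cyclobutyl)methyl group opposite Cl5.

A single level serves throughout, B3LYP-D3(BJ)/def2-SVP in the gas phase, for geometries and harmonic frequencies too; both reaction energies are taken between the separate, relaxed molecules of the two sides, the reactant side's energy being taken off the product side's; in this class two molecules become one.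

This step's reaction energy is -17.0 kcal/mol in electronic energy and -14.2 kcal/mol with zero-point energy: a correction of +2.8 kcal/mol.

Every vibration keeps some energy even at absolute zero, its zero-point energy, and the correction is the change of that energy; two molecules end as one, so free motion has turned into further vibrations, and the product side holds more zero-point energy.

Taking every class together, over 30,156 computed steps in which two molecules become one, none larger than 28 non-hydrogen atoms, the middle one of the corrections is +4.5 kcal/mol; four in five stay between +3.4 kcal/mol and +5.6 kcal/mol; for a similar step of a class not counted here the rule by the count of molecules says: add 4.5 kcal/mol to its electronic reaction energy; margin 1.1 kcal/mol. That margin comes from the classes counted, most of them cycloadditions, and holds less often outside them.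

Among 87 counted steps of this class the median correction is +2.7 kcal/mol; +2.4 kcal/mol to +3.0 kcal/mol holds four in five; this step's own correction lies inside that range.

To estimate the reaction energy with zero-point energy of a further step of this class, add 2.7 kcal/mol to its electronic reaction energy and allow a margin of 0.3 kcal/mol, that range's farthest reach from its median, which covers at least four in five of the counted steps; both margins are on the correction between the two kinds of energy, neither on the level's own error.

For this step the count of molecules alone leads to -12.5 kcal/mol, the calculation to -14.2 kcal/mol: a gap of 1.7 kcal/mol, outside the count's margin of 1.1 kcal/mol.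

The class's rule yields -17.0 kcal/mol plus 2.7 kcal/mol, that is -14.3 kcal/mol, and leaves 0.1 kcal/mol to the computed -14.2 kcal/mol: inside the class's margin of 0.3 kcal/mol; of the two the class's rule lands nearer.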